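`O=C1CCC[CH:3]=[C:1]1Cl.FC(F)(F)[C:7](=[O:5])[O:2][OH:6]>>O=C1CCC[C@@H:3]2[C@@:1]1(Cl)[O:6]2.FC(F)(F)[C:7]([OH:5])=[O:2]`

`O=C1CCC[CH:3]=[C:1]1Cl.C[C:7](=[O:5])[O:2][OH:6]>>O=C1CCC[C@H:3]2[C@:1]1(Cl)[O:6]2.C[C:7]([OH:5])=[O:2]`

As drawn, from left to right, either reaction is an epoxidation of an alkene by a peracid (the Prilezhaev reaction).

One group separates the two reactions: the trifluoromethyl member carries a trifluoromethyl group on C7 of the peracid, and the methyl member carries a methyl group in that position. The alkene partner is the same in both, a chlorinated cyclohexenone: a six-membered carbocycle that holds one ketone group. Its carbon-carbon double bond joins C1 and C3. C1 bears the chlorine and is bonded to the ketone carbon, and C3 bears a hydrogen. In the peracid, C7 is doubly bonded to O5 and singly bonded to O2; O2 is bonded to O6, and O6 holds H6.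

The drawn changes are the same for both members. C3-O6 and C1-O6 form, closing a three-membered epoxide ring, and C3-C1 drops to a single bond. O6-O2 breaks and O6-H6 breaks, while H6-O5 forms. O2-C7 rises to a double bond, and C7-O5 drops to a single bond. The varied group therefore sits on C7, an atom that keeps its three neighbours and is next to O2 and O5, each of which loses or gains a bond. The products are the chlorinated epoxy ketone, with the chlorine still on C1, and a carboxylic acid: trifluoroacetic acid from the trifluoromethyl member, acetic acid from the methyl member. The epoxy ketones as drawn are mirror images, but the hand is arbitrary: each reaction gives both enantiomers.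

The numbers compared are electronic energies in the gas phase; for either member a barrier is the height above the separated molecules; no structure is optimised anew for either level: the geometries are those of B3LYP-D3(BJ)/def2-SVP; at 1.0 kcal/mol or less a gap counts as too close to call.

The trifluoromethyl member's barrier stands at 8.1 kcal/mol and the methyl member's at 14.5 kcal/mol at B3LYP-D3(BJ)/def2-SVP; the trifluoromethyl member's is the lower by 6.4 kcal/mol.

At B3LYP-D3(BJ)/def2-TZVP the barrier is 10.4 kcal/mol for the trifluoromethyl member and 17.3 kcal/mol for the methyl member: the trifluoromethyl member has the lower barrier, by 6.9 kcal/mol.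

Set against B3LYP-D3(BJ)/def2-SVP, B3LYP-D3(BJ)/def2-TZVP moves the trifluoromethyl member's barrier by +2.3 kcal/mol and the methyl member's by +2.8 kcal/mol; with its sign, as the methyl member's barrier less the trifluoromethyl member's, the gap reads +6.4 kcal/mol and then +6.9 kcal/mol: a move of 0.5 kcal/mol.

Among 551 counted pairs that 404 reactions of the class form, by size, the median move is 1.8 kcal/mol for a barrier and 0.5 kcal/mol for a gap, and eight gaps of ten move by 1.0 kcal/mol or less; counted over the 390 pairs whose gap is called at B3LYP-D3(BJ)/def2-SVP: the same order at B3LYP-D3(BJ)/def2-TZVP in 355, the other order in none, too close to call in 35; this pair is one of those counted.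

Where a further pair of the class comes in, the estimate of the gap at B3LYP-D3(BJ)/def2-TZVP is the gap at B3LYP-D3(BJ)/def2-SVP, to within 1.0 kcal/mol in eight cases of ten; against a gap's 0.5 kcal/mol, a barrier's own median move is 1.8 kcal/mol: twice as much or more; how true either level is lies outside these numbers.

The gap of this pair moves by 0.5 kcal/mol, which lies within the 1.0 kcal/mol that covers eight cases of ten; the order of the two holds, with the trifluoromethyl member the lower at B3LYP-D3(BJ)/def2-SVP as at B3LYP-D3(BJ)/def2-TZVP.

How often such an estimate holds was counted on some computed cases of the class; for further cases it may hold less often.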